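Student: How do I walk through this reaction from one end to the other? `[CH:8]#[N+:2][NH-:9].C/[CH:5]=[CH:3]/C1CCCC1>>C[C@H:5]1[NH:9][N:2]=[CH:8][C@@H:3]1C1CCCC1`

Tutor: Begin with the bonds that have to be made, C8-C3 and N9-C5. Nothing in the drawing comes apart. Each of these two bonds links one molecule to the other. As drawn, from left to right, this step is a 1,3-dipolar cycloaddition of a nitrile imine to an alkene.

Now read the left side atom by atom. In `[CH:8]#[N+:2][NH-:9]`, C8 carries one hydrogen and a triple bond to N2. N2 carries the formal plus charge and is joined to N9, which carries the formal minus charge and one hydrogen. In `C/[CH:5]=[CH:3]/C1CCCC1`, C3 and C5 share the double bond. C3 bears the cyclopentane ring and C5 bears the methyl group.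

Next read the right side, `C[C@H:5]1[NH:9][N:2]=[CH:8][C@@H:3]1C1CCCC1`. Walk from C5 to N9, on to N2, on to C8, on to C3 and back to C5: that is a ring of five atoms. C3-C5 drops to a single bond. C8-N2 is triple on the left and double on the right. The formal charges of the left side are gone from the drawing on the right. The methyl group stays on C5 and the cyclopentane ring stays on C3. C3, C5, C8 and N9 each carry one hydrogen on both sides of the arrow, so no hydrogen moves. The two ends of the chain C8, N2, N9 are the atoms that pick up the new bonds, and the two carbons of the double bond stand at the other end of those bonds.

Now we turn to the calculation. In what comes next, energies are given in electronic energy at B3LYP-D3(BJ)/def2-SVP in the gas phase and a barrier is counted from the complex of the two partners, unless something else is named. In the same way, bond orders are Wiberg bond orders in the IAO basis and charges are IAO charges. The path runs in one stage.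

Where on that path does the transition state lie? The transition state comes at 31% of the stretch of the path in which the bonds change. Judged by how far the bond changes have come at the transition state, 24% on average (under 40% early, over 60% late), the transition state is early; the per cent of the stretch says where it lies on the way, which is another measure.

What do C8-C3 and N9-C5 look like at that point? At 31% of the stretch of the path in which the bonds change, the electronic energy at B3LYP-D3(BJ)/def2-SVP in the gas phase is 10.9 kcal/mol above the complex of the two partners, with C8-C3 at 2.29 Å (bond order 0.27), N9-C5 at 2.46 Å (0.21).

How high is the barrier? The climb comes out as a 10.9 kcal/mol barrier at B3LYP-D3(BJ)/def2-SVP in the gas phase, in electronic energy, above the complex of the two partners. Right beside it stands a 12.9 kcal/mol barrier at ωB97M-V/def2-TZVP//B3LYP-D3(BJ)/def2-SVP in the gas phase, in electronic energy, above the complex of the two partners.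

Now cross to the other side of the barrier and keep your eye on C8-C3 and N9-C5. At 96% of the stretch of the path in which the bonds change, the electronic energy at B3LYP-D3(BJ)/def2-SVP in the gas phase is 43.5 kcal/mol below the complex of the two partners, with C8-C3 at 1.57 Å (bond order 0.96), N9-C5 at 1.73 Å (0.87).

The path goes on beyond the point at 96% of that stretch: the energy there is still 14.7 kcal/mol above the minimum at the product end of the path. The calculation gives a reaction energy of -58.2 kcal/mol at B3LYP-D3(BJ)/def2-SVP in the gas phase, in electronic energy, between the minima at the two ends of the path.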